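How high is the barrier to turning the amide in this molecule? The answer begins with the drawing: `c1ccc2c(c1)C[CH2:2][N:5]([C:1]([C:3]1([NH2:7])CCN(c3ncnc4[nH]ccc34)CC1)=[O:6])[CH2:4]2` The moving part is C1-N5, which joins the carbonyl carbon C1 to the ring nitrogen N5. What happens here is a rotation around the bond from carbon to nitrogen in a tertiary amide. N5 sits in a ring fused to a benzene ring and carries the methylenes C2 and C4; C4 is attached directly to the benzene ring, whereas C2 reaches it through a further methylene. On the acyl side, C1 is bonded to C3, a carbon of a piperidine ring that also bears the amino group N7, and the piperidine nitrogen carries a fused bicyclic heteroaromatic group. OrbMol v2 (a neural network potential) gave the geometries and energies.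

The forecaster began from the amide: turning about C1-N5 had to break the overlap between the nitrogen lone pair and the carbonyl, leaving the ring plane at N5 roughly perpendicular to the carbonyl plane and N5 pyramidal at the transition state. An unhindered tertiary amide served as the baseline for the barrier. The fully substituted C3, with its amino group and piperidine ring, was judged to press against whichever ring methylene lay opposite O6, straining the minimum, and the twisted saddle point was taken to relieve that clash and bring the barrier somewhat below the baseline. N7 was thought able to help as well, with one of its hydrogens leaning toward the pyramidal N5 lone pair at the saddle point while touching O6 only weakly at the minimum. The rotamers were seen to differ only in whether C4 or C2 lay beside O6, and with both being ring methylenes of like size, end and start were expected to come out almost level, the end slightly above the start. Finally, the loss of partial double-bond character was expected to stretch the axis at the transition state.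

The potential imitates ωB97M-V with def2-TZVPD. The side of O6 is held by C2 in the starting form and by C4 in the final form. The scale is gas-phase electronic energy, from the starting minimum. The rotation demands a climb of 14.7 kcal/mol to the saddle point. The path began from one initial conformer. For the barrier the guess was 13.0 kcal/mol, 1.7 kcal/mol too low. Counted from the start, the final form is 7.8 kcal/mol higher. From the final form the path meets a barrier of 6.9 kcal/mol for the way back. For end minus start the forecast stood at 0.2 kcal/mol, 7.6 kcal/mol too low.

The geometry follows the same path. At the top of the barrier C1-N5 measures 1.44 Å; it is 1.37 Å in the starting form and 1.37 Å in the final form. On the axis at the saddle point the forecaster offered 1.45 Å, which is 0.01 Å too long. The ring carbons on N5 carry the turn. In the starting form the torsion angle O6-C1-N5-C2 is about 5°, at the top of the barrier 62°, in the final form about 170°. The torsion angle O6-C1-N5-C4 runs from about 165° through -61° at the top of the barrier to about -20°. At the top of the barrier C2 and C4 straddle the carbonyl plane and lean toward O6. In the starting form the total of the bond angles around N5 is 357°, at the top of the barrier about 335°, in the final form 359°. C1-O6 is 1.22 Å in the starting form, 1.20 Å at the top of the barrier and 1.22 Å in the final form. The acyl side joins in. C3-C1 turns as well on the way. The torsion angle N7-C3-C1-O6 runs from about 10° through 1° at the top of the barrier to about -35°. At this saddle point N7 lies beside O6 and away from N5, so the guess that an N7 hydrogen would lean toward the N5 lone pair did not hold. At the top of the barrier C1-C3 stands at 1.53 Å; it is 1.55 Å in the starting form and 1.56 Å in the final form. Just one of the two paths over the top was computed.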